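`[CH:3]#[N+:1][CH2-:6].COC(=O)OC[C:7]#[CH:2]>>COC(=O)OC[C:7]1=[CH:2][CH2:6][N:1]=[CH:3]1`

`[CH:3]#[N+:1][CH2-:6].c1ccc(CC[C:7]#[CH:2])cc1>>c1ccc(CC[C:7]2=[CH:2][CH2:6][N:1]=[CH:3]2)cc1`

The pair shown is made of two reactions of a single class: from left to right as drawn, a 1,3-dipolar cycloaddition of a nitrile ylide to an alkyne each time.

One group separates the two reactions: a methoxycarbonyloxy group in the methoxycarbonyloxy member, a benzyl group in the benzyl member. On the left-hand side of each reaction stand two molecules. One is the nitrile ylide, a chain of three heavy atoms: C3 carries one hydrogen and is triple-bonded to N1, which bears the positive charge, and C6, a methylene end bound to N1, bears the negative charge. The other is a terminal alkyne, with its hydrogen on C2 and its substituent on C7. On the right-hand side stands one molecule, a five-membered ring of C3, N1, C6, C2 and C7. It has two bonds that the left-hand side lacks: C3-C7 and C6-C2. No bond between two atoms is gone. C7-C2, triple on the left, is a double bond on the right; N1 and C3 are doubly bonded there, and the ring carries no formal charge. The changed group sits on no reacting atom and next to none. On each side of both members, C7 bears a methylene carbon, and the group is attached to that carbon, further off.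

Structures are not part of the comparison: reactants and products are the gas-phase ones in both media; what is compared throughout is the electronic reaction energy at B3LYP-D3(BJ)/def2-SVP; one definition serves both members: right-hand side less left-hand side, taken between the separate, relaxed molecules of the two sides; two reaction energies within 1.0 kcal/mol of each other are too close to call; otherwise the more negative one is named as the lower.

The reaction energies in the gas phase are -95.3 kcal/mol (the methoxycarbonyloxy member) and -92.8 kcal/mol (the benzyl member): a difference of 2.5 kcal/mol, and the methoxycarbonyloxy member lies lower.

In a conductor-like polarizable continuum model of toluene, -94.4 kcal/mol is computed as the reaction energy of the methoxycarbonyloxy member, -91.9 kcal/mol as that of the benzyl member: a difference of 2.5 kcal/mol, and the methoxycarbonyloxy member lies lower.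

Run the benzyl member's reaction forwards and the methoxycarbonyloxy member's backwards, on paper: the energy of that exchange is the benzyl member's reaction energy less the methoxycarbonyloxy member's.

The step from the gas phase to the conductor-like model of toluene changes the reaction energy of the methoxycarbonyloxy member by +0.9 kcal/mol and that of the benzyl member by +0.9 kcal/mol; the difference is +2.5 kcal/mol both times: unchanged to the tenth.

Within the class (175 counted pairs from 187 reactions), a reaction energy shifts by 0.6 kcal/mol in the median, a difference by 0.2 kcal/mol (sizes only); eight in ten differences change by 0.3 kcal/mol at most; for the 99 pairs that can be ranked in the gas phase, the ranking in the conductor-like model of toluene is the same in 93, reversed in none and too close to call in 6; this pair was itself counted.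

In the case of one more pair from this class, estimate the difference in the conductor-like model of toluene by the one in the gas phase; eight times out of ten the two lie within 0.3 kcal/mol; the ranking is kept in 93 of 99 ranked pairs; single reaction energies are shifted at least twice as much, 0.6 kcal/mol against 0.2 kcal/mol in the median; whether the continuum model is right in itself, these counts do not say.

In this pair the difference is the same to the tenth at both settings, within the rule's 0.3 kcal/mol; the ranking is the same both times: the methoxycarbonyloxy member lies lower in the gas phase and in the conductor-like model of toluene.

How often such an estimate holds was counted on some computed cases of the class; for further cases it may hold less often.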